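In the bicyclic reactant `COC(=O)[C:6]1=[C:2](c2cccc(F)c2)[C@@H:5]2O[C@H:4]1[CH:3]=[CH:9]2`, C6 carries the ester group and C2 the fluorophenyl ring, and these two carbons are joined by a double bond. C4 stands next to C6 and C5 next to C2; both are bridgehead carbons, each bonded to the bridging oxygen and each holding one hydrogen. The other double bond, C3-C9, has one hydrogen on each carbon and links C4 to C5 through the remaining bridge.

The whole step is drawn as `COC(=O)[C:6]1=[C:2](c2cccc(F)c2)[C@@H:5]2O[C@H:4]1[CH:3]=[CH:9]2>>COC(=O)[c:6]1[c:2](-c2cccc(F)c2)[cH:5]o[cH:4]1.[CH:9]#[CH:3]`. The step drawn here, read from left to right, is a retro-Diels-Alder loss of an alkyne from a 7-oxanorbornadiene to a furan.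

Reading the two sides against each other, C5-C9 and C4-C3 break, and the carbons C3 and C9 leave as `[CH:9]#[CH:3]`, with C3-C9 now a triple bond. The five-membered ring of C2, C6, C4, the oxygen and C5 is present on both sides as drawn; in `COC(=O)[c:6]1[cH:4]o[cH:5][c:2]1-c1cccc(F)c1` it is the furan ring, with the ester group and the fluorophenyl ring still on their carbons. In the furan, C5-C2 and C6-C4 gain double-bond character and C2-C6 drops to a single bond.

The drawings carry no energies. How high is the barrier to this bond breaking, what reaction energy separates the two sides, and how far do those numbers differ from one level of theory to another?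

The saddle point and the minima on both sides were optimised at B3LYP-D3(BJ)/def2-SVP, and every other level discussed here is a single point on those geometries. For what follows, unless something else is named, an energy here is an electronic energy at B3LYP-D3(BJ)/def2-SVP in the gas phase, and a barrier is counted from the reactant at its lowest located minimum. The saddle point of the step stands at a barrier in electronic energy above the reactant at its lowest located minimum at B3LYP-D3(BJ)/def2-SVP in the gas phase that comes to 40.1 kcal/mol. For the two sides of the step, the optimised structures yield a 19.5 kcal/mol reaction energy in electronic energy between the separate, relaxed molecules of the two sides at B3LYP-D3(BJ)/def2-SVP in the gas phase.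

What do single points with a different functional and a different basis set give? The level M06-2X/def2-TZVP brings a barrier in electronic energy above the reactant at its lowest located minimum at M06-2X/def2-TZVP//B3LYP-D3(BJ)/def2-SVP in the gas phase that comes to 39.3 kcal/mol. Beside it stands a 14.8 kcal/mol reaction energy in electronic energy between the separate, relaxed molecules of the two sides at M06-2X/def2-TZVP//B3LYP-D3(BJ)/def2-SVP in the gas phase. Going from B3LYP-D3(BJ)/def2-SVP to M06-2X/def2-TZVP//B3LYP-D3(BJ)/def2-SVP, in electronic energy in the gas phase, moves the barrier, counted from the reactant at its lowest located minimum, by 0.8 kcal/mol, which counts as about the same.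

Three further levels share one functional and differ in basis set. The level that keeps the basis set of the optimisation brings a barrier in electronic energy above the reactant at its lowest located minimum at ωB97X-D/def2-SVP//B3LYP-D3(BJ)/def2-SVP in the gas phase that comes to 45.6 kcal/mol. For the two sides it has a 22.3 kcal/mol reaction energy in electronic energy between the separate, relaxed molecules of the two sides at ωB97X-D/def2-SVP//B3LYP-D3(BJ)/def2-SVP in the gas phase. Going from B3LYP-D3(BJ)/def2-SVP to ωB97X-D/def2-SVP//B3LYP-D3(BJ)/def2-SVP, in electronic energy in the gas phase, raises the barrier, counted from the reactant at its lowest located minimum, by 5.5 kcal/mol.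

Next in the series stands a barrier in electronic energy above the reactant at its lowest located minimum at ωB97X-D/def2-TZVP//B3LYP-D3(BJ)/def2-SVP in the gas phase that comes to 43.5 kcal/mol, and with it a 17.8 kcal/mol reaction energy in electronic energy between the separate, relaxed molecules of the two sides at ωB97X-D/def2-TZVP//B3LYP-D3(BJ)/def2-SVP in the gas phase. Going from B3LYP-D3(BJ)/def2-SVP to ωB97X-D/def2-TZVP//B3LYP-D3(BJ)/def2-SVP, in electronic energy in the gas phase, raises the barrier, counted from the reactant at its lowest located minimum, by 3.4 kcal/mol.

The series closes with a barrier in electronic energy above the reactant at its lowest located minimum at ωB97X-D/6-311+G(d,p)//B3LYP-D3(BJ)/def2-SVP in the gas phase that comes to 44.0 kcal/mol, and with it a 19.0 kcal/mol reaction energy in electronic energy between the separate, relaxed molecules of the two sides at ωB97X-D/6-311+G(d,p)//B3LYP-D3(BJ)/def2-SVP in the gas phase. Going from B3LYP-D3(BJ)/def2-SVP to ωB97X-D/6-311+G(d,p)//B3LYP-D3(BJ)/def2-SVP, in electronic energy in the gas phase, raises the barrier, counted from the reactant at its lowest located minimum, by 3.9 kcal/mol.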